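Which bonds, named by their atom labels, have to be made and broken in `C[C:4]1(C)[CH:8]=[CH:3][CH:5]=[C:1](c2ccc([N+](=O)[O-])cc2)[S:7]1>>C[C:4](C)=[CH:8]/[CH:3]=[CH:5]\[C:1](c1ccc([N+](=O)[O-])cc1)=[S:7]`? As drawn, from left to right, this step is a six-electron ring opening of a 2H-thiopyran, in which the bond from sulfur to the saturated ring carbon breaks, to an open-chain thiocarbonyl compound with a cis middle double bond. S7-C4 is the one bond that is broken, and no two atoms that are unbonded in the reactant become bonded in the product. The reactant is a six-membered ring of one sulfur atom and five carbon atoms. In it S7 is bonded to C4 and C1, C4 to C8, C8 to C3, C3 to C5 and C5 to C1, with double bonds drawn at C8-C3 and C5-C1 and single bonds elsewhere in the ring. C4 carries two methyl groups and no hydrogen atom. C8, C3 and C5 carry one hydrogen atom each. C1 carries a phenyl ring with a nitro group in the para position, where nitrogen has a formal positive charge and one oxygen atom a formal negative charge. The product is an open chain of the five labelled carbon atoms, C4, C8, C3, C5 and C1 in that sequence, with S7 bonded to C1 alone. S7-C1 rises to a double bond, the thiocarbonyl group of the product. C4-C8 rises to a double bond at the chain end that holds the two methyl groups. C3-C5 rises to a double bond, the cis middle double bond. C8-C3 drops to a single bond, and C5-C1 drops to a single bond. Electronic energies in the gas phase are used throughout; both levels are run on one set of geometries, from B3LYP-D3(BJ)/def2-SVP; by reaction energy is meant the difference between the reactant and the product, each at its lowest located minimum. This step's reaction energy is 8.8 kcal/mol at B3LYP/def2-SVP and 12.7 kcal/mol at B3LYP-D3(BJ)/def2-SVP; the shift is +3.9 kcal/mol. For this class (290 counted steps), the shift has its median at +2.7 kcal/mol; +1.4 kcal/mol to +4.0 kcal/mol holds eight of ten; this step, one of those counted, lies inside that span. On a further step of the class, the reaction energy at B3LYP-D3(BJ)/def2-SVP is estimated as the one at B3LYP/def2-SVP plus 2.7 kcal/mol; 1.3 kcal/mol is the margin (how far that span reaches from its median); the margin tells how well the one level can stand in for the other in this class, not how accurate either is. This step by the rule: 8.8 kcal/mol plus 2.7 kcal/mol comes to 11.5 kcal/mol, where B3LYP-D3(BJ)/def2-SVP gives 12.7 kcal/mol, 1.2 kcal/mol away, inside the margin.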